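Bonds to follow in `C[S@:6](=[O:2])[S:4][CH2:1]c1ccc(F)cc1>>C[S:6][OH:2].Fc1ccc([CH:1]=[S:4])cc1`: H1-O2 forms, H1-C1 breaks, S4-S6 breaks. As drawn, from left to right, this step is a syn elimination of a thiosulfinate over five centres, giving a thiocarbonyl compound and a sulfenic acid. The reactant is `C[S@:6](=[O:2])[S:4][CH2:1]c1ccc(F)cc1`. S6 is its stereocentre as drawn and carries three groups: a methyl group, the doubly bonded O2 and the sulfur S4. S4 has two neighbours, S6 and C1. C1 is a methylene carbon: it holds H1, one further hydrogen and a benzene ring with fluorine para to C1. H1 is the hydrogen that passes from C1 to O2, across the chain C1, S4, S6, O2. At the saddle point these four reacting atoms and H1 form a ring of five atoms. One product is `C[S:6][OH:2]`, the sulfenic acid. S6-O2 drops to a single bond there, and O2 now bears the former H1. The other product is `Fc1ccc([CH:1]=[S:4])cc1`, the thiocarbonyl compound. C1-S4 rises to a double bond, and C1 now bears one hydrogen beside the ring, with S4 as the terminal atom. Geometries from B3LYP-D3(BJ)/def2-SVP; on them electronic energies in the gas phase, barriers from the reactant at its lowest located minimum. 24.5 kcal/mol at M06-2X/def2-TZVP, 26.4 kcal/mol at ωB97M-V/def2-TZVP: this step's barrier moves by +1.9 kcal/mol between the two. The median move among 96 steps of its class computed alike is +2.1 kcal/mol; between +1.8 kcal/mol and +2.2 kcal/mol fall eight of ten moves: this step lies inside that span. The class's median added to the barrier at M06-2X/def2-TZVP estimates the barrier at ωB97M-V/def2-TZVP for a next step computed alike, 0.3 kcal/mol being the allowance: it held in eight of ten or more of these steps. This step's own two misses: 1.9 kcal/mol with nothing added, 0.2 kcal/mol with the median added (26.6 kcal/mol against 26.4 kcal/mol); the second is within the allowance. This step is one of the 96 steps counted.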